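Bonds to make and break in `COC(=O)[C:7]#[N+:1][S-:5].c1coc([C:6]2=[CH:3]CCC2)n1>>COC(=O)[C:7]1=[N:1][S:5][C@:6]2(c3ncco3)CCC[C@H:3]12`: C7-C3 and S5-C6 form, C7-N1 drops to a double bond, C3-C6 drops to a single bond, and nothing breaks outright. The step drawn here, read from left to right, is a 1,3-dipolar cycloaddition of a nitrile sulfide to an alkene.

The nitrile sulfide is a chain of three atoms: C7 is triple-bonded to N1, and N1 is single-bonded to S5, with a formal plus on N1 and a formal minus on S5. C7 carries a methyl ester group through the carbonyl carbon, and that is its one substituent. S5 is the terminal atom and carries nothing else.

The other molecule is a cyclopentene. C3 and C6 are its two alkene carbons, joined by the double bond inside the five-membered carbocycle, and three methylene groups link them round the back. C3 bears one hydrogen. C6 bears no hydrogen; it carries an oxazole ring, attached through the carbon between that ring's oxygen and nitrogen.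

The pairing as drawn: C7 goes to C3, the alkene carbon with the hydrogen, and S5 goes to C6, the alkene carbon with the oxazole.

New in the product is a second five-membered ring of C7, N1, S5, C6 and C3, fused to the carbocycle along C3-C6, and the formal charges are gone. C7 now bears the ester group, C3 and a double bond to N1. C6 now bears S5, the oxazole, C3 and a methylene group. C3 and C6 are stereocentres, drawn with a defined configuration.

Electronic energies in the gas phase, barriers from the complex of the two partners; both levels on geometries from B3LYP-D3(BJ)/def2-SVP. The two molecules first bind to a complex that lies 7.6 kcal/mol below them at B3LYP-D3(BJ)/def2-SVP; the saddle point lies above that complex and 0.6 kcal/mol below the separated molecules: hence the barriers here count from the complex. The depth of the complex is no sharp number here: in a double-zeta basis close partners borrow each other's basis functions, and that lowers both the complex and the transition state by a few kcal/mol against the separated molecules. This step's barrier reads 7.0 kcal/mol at B3LYP-D3(BJ)/def2-SVP and 10.8 kcal/mol at ωB97M-V/def2-TZVP, a move by +3.8 kcal/mol. Of its class 667 steps are computed alike: for them that move has a median of +2.8 kcal/mol, and eight of ten lie between +1.7 kcal/mol and +4.0 kcal/mol: this step lies inside that span. What to allow for on a next step of this class computed alike: 1.2 kcal/mol around the barrier at B3LYP-D3(BJ)/def2-SVP with the class's median added, as in eight of ten or more of these steps. On this step itself 7.0 kcal/mol with the median added gives 9.8 kcal/mol, 1.0 kcal/mol from the 10.8 kcal/mol at ωB97M-V/def2-TZVP: within that allowance; taken as it is, the barrier at B3LYP-D3(BJ)/def2-SVP misses that at ωB97M-V/def2-TZVP by 3.8 kcal/mol; this step is itself among the 667 steps counted.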